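The question is which bonds change when the cyclobutenone `COC(OC)[C@@H:9]1[C:8](=O)[CH:4]=[C:7]1Cl` opens, how high the barrier is, and where on the path the transition state lies.

The reactant holds a four-membered ring. C9 bears the dimethoxymethyl group and one hydrogen; the carbon of that group carries two oxygens, each with a methyl group on it. C8, next to C9, is the carbonyl carbon and bears the oxygen. C7, the other ring neighbour of C9, bears the chlorine. C4 bears one hydrogen, is singly bonded to C8 and doubly bonded to C7. Neither structure carries a formal charge.

In full, the reaction as drawn is `COC(OC)[C@@H:9]1[C:8](=O)[CH:4]=[C:7]1Cl>>COC(OC)/[CH:9]=[C:7](/Cl)[CH:4]=[C:8]=O`.

The product is an open chain and an isomer of the reactant. The dimethoxymethyl group stays on C9, which is doubly bonded to C7. C7 keeps the chlorine and is singly bonded to C4. C4 keeps its hydrogen and is doubly bonded to C8, and C8 is doubly bonded to its oxygen. Reading the two sides against each other, C8-C9 breaks and no bond forms. C8-C4 rises to a double bond, C7-C9 rises to a double bond, and C4-C7 drops to a single bond.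

The step drawn here, read from left to right, is an electrocyclic ring opening of a cyclobutenone to a vinylketene.

What should the path look like from the structures alone? The forecaster reasoned that a single stretching and twisting motion should carry the step through one transition state in one stage, because no bond forms. The forecaster judged that this transition state should lie central on the path. The forecaster thought that the dimethoxymethyl group on C9 should rotate outward at no cost in energy (mistaking the direction: the drawn product has that group cis to C4, so it rotates inward), and that the chlorine on C7 should lower the barrier a little. The forecaster expected a barrier somewhat below that of a bare cyclobutenone.

What remains is to follow the path from the reactant end, asking how high the energy stands and how much of C8-C9 remains. Barriers are counted from the minimum at the reactant end of the path; unless something else is named they are given in electronic energy, in the gas phase, at B3LYP-D3(BJ)/def2-SVP. By bond order is meant the Wiberg bond order in the IAO basis, by charge the IAO charge. The bond to watch on the way up is C8-C9, the one bond that breaks.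

5% into the stretch of the path in which the bonds change, the electronic energy at B3LYP-D3(BJ)/def2-SVP in the gas phase stands at 9.3 kcal/mol above the minimum at the reactant end of the path; C8-C9 is 1.66 Å long (bond order 0.83).

Next comes the top of the climb: how high does it stand, and where on the stretch does it lie? The transition state lies at 57% of the stretch of the path in which the bonds change. The saddle point gives a barrier in electronic energy above the minimum at the reactant end of the path at B3LYP-D3(BJ)/def2-SVP in the gas phase that comes to 24.5 kcal/mol. Next to that stands a barrier in electronic energy above the minimum at the reactant end of the path at ωB97M-V/def2-TZVP//B3LYP-D3(BJ)/def2-SVP in the gas phase that comes to 27.5 kcal/mol. On the height of this climb: the blind forecast of 27.0 kcal/mol for the barrier in electronic energy above the minimum at the reactant end of the path at B3LYP-D3(BJ)/def2-SVP in the gas phase came out 2.5 kcal/mol too high.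

How far has the breaking bond come by then? C8-C9 reaches half of its change at 49% of the stretch of the path in which the bonds change. As for the place of the saddle point, the blind forecast that the transition state would be central does not hold: judged by how far the bond changes have come, the transition state is late.

And the shape of the path? The forecast that the path would run in one stage holds: the path runs in one stage.

Beyond the saddle point, C8-C9 is the bond to look at again.

78% into the stretch of the path in which the bonds change, the electronic energy at B3LYP-D3(BJ)/def2-SVP in the gas phase stands at 21.5 kcal/mol above the minimum at the reactant end of the path; C8-C9 is 2.33 Å long (bond order 0.20). At 78% of that stretch the path is not yet at its end: the energy there lies 26.1 kcal/mol above the minimum at the product end of the path. The step has a -4.6 kcal/mol reaction energy in electronic energy between the minima at the two ends of the path at B3LYP-D3(BJ)/def2-SVP in the gas phase.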